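`COC[CH2:5][S:2][S@:4](C(C)C)=[O:3]`

I need the bonds that change: H5-O3 forms, H5-C5 breaks and S2-S4 breaks, in this reaction: `COC[CH2:5][S:2][S@:4](C(C)C)=[O:3]>>COC[CH:5]=[S:2].CC(C)[S:4][OH:3]`. That makes one bond formed and two broken. As drawn, from left to right, this step is a syn elimination of a thiosulfinate over five centres, giving a thiocarbonyl compound and a sulfenic acid.

I read the reactant, `COC[CH2:5][S:2][S@@:4](=[O:3])C(C)C`, atom by atom. C5 carries H5 and a methoxymethyl group. C5 is bonded to S2, and S2 stands between C5 and S4. S4 carries an isopropyl group and is doubly bonded to O3. So H5 has to travel from C5 to O3.

Now the products. C5-S2 rises to a double bond in `COC[CH:5]=[S:2]`. S4-O3 drops to a single bond in the sulfenic acid `CC(C)[S:4][OH:3]`, where O3 holds the former H5 and S4 keeps the isopropyl group. On the product side, S2 stays on C5 and O3 stays on S4, and the two sulfur atoms are parted. At the transition state, the five atoms H5, C5, S2, S4 and O3 form a ring.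

The energy along the way and the sequence of the bonds are still open. I fix my terms now. The level is B3LYP-D3(BJ)/def2-SVP in the gas phase, the energies are given in electronic energy and a barrier is counted from the minimum at the reactant end of the path, unless something else is named. The charges are IAO charges and the bond orders are of Wiberg's kind, in the IAO basis. Along the path the bonds change in one stage.

I walk the path from the reactant end. I look at H5, between C5 and O3, and at S2-S4. 26% into the stretch of the path in which the bonds change, the electronic energy at B3LYP-D3(BJ)/def2-SVP in the gas phase stands at 7.3 kcal/mol above the minimum at the reactant end of the path; H5-O3 is 1.66 Å long (bond order 0.12), H5-C5 is 1.12 Å long (0.81), S2-S4 is 2.52 Å long (0.61).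

Where does the transition state lie? 50% of the stretch of the path in which the bonds change lies before the transition state. By the bond orders, how far has the step come at that saddle point? Early or late is judged here by the bond orders: on average the three forming and breaking bonds have come 56% of their way at the transition state (early under 40%, late over 60%), which makes it central; the place on the way, in per cent of the stretch, is a second measure. How high is the saddle point? The climb comes out as a 16.9 kcal/mol barrier at B3LYP-D3(BJ)/def2-SVP in the gas phase, in electronic energy, above the minimum at the reactant end of the path. Right beside it stands a 27.9 kcal/mol barrier at ωB97M-V/def2-TZVP//B3LYP-D3(BJ)/def2-SVP in the gas phase, in electronic energy, above the minimum at the reactant end of the path.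

Do H5-C5 and H5-O3 change together or one after the other? Along the path H5-C5 and H5-O3 change together. Which of the two has come further at the transition state? At the transition state, H5-C5 and H5-O3 are about equally far along. And where along the stretch does each of the three bonds reach the midpoint of its change? H5-O3 has made half of its change by 48% of the stretch of the path in which the bonds change; H5-C5 has made half of its change by 48% of that stretch; S2-S4 has made half of its change by 49% of that stretch.

I go on past the saddle point and look at the same three bonds again: H5-O3, H5-C5 and S2-S4. 76% into the stretch of the path in which the bonds change, the electronic energy at B3LYP-D3(BJ)/def2-SVP in the gas phase stands at 13.0 kcal/mol above the minimum at the reactant end of the path; H5-O3 is 1.01 Å long (bond order 0.75), H5-C5 is 1.81 Å long (0.12), S2-S4 is 2.74 Å long (0.22).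

From the point at 76% of that stretch the energy has 2.1 kcal/mol yet to fall to the minimum at the product end of the path. The calculation gives a reaction energy of 10.9 kcal/mol at B3LYP-D3(BJ)/def2-SVP in the gas phase, in electronic energy, between the minima at the two ends of the path. Oxidised sulfur needs a larger basis than def2-SVP. With the geometries unchanged, a better level, ωB97M-V/def2-TZVP, gives this step a reaction energy of +19.4 kcal/mol.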